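`C[S@:2](=O)[O:8][CH2:4][C:5]#[C:7]c1ccccc1`

C7-S2 forms and C4-O8 breaks in this drawing: `C[S@:2](=O)[O:8][CH2:4][C:5]#[C:7]c1ccccc1>>C[S@:2](=O)(=[O:8])[C:7](c1ccccc1)=[C:5]=[CH2:4]`. The step drawn here, read from left to right, is a [2,3] rearrangement of a propargyl sulfinate to an allenyl sulfone. The reactant is a sulfinate ester. Its sulfur, S2, carries a methyl group, a doubly bonded oxygen and the singly bonded oxygen O8, and it is drawn with a defined configuration. O8 is also bonded to C4, a methylene carbon with two hydrogens. C4 is singly bonded to the alkyne carbon C5, and C5 is triply bonded to C7, the alkyne carbon that bears the phenyl ring. The reacting atoms are S2, O8, C4, C5 and C7, and at the saddle point they form a ring of five atoms. The new bond joins the sulfur to the phenyl-bearing carbon, and the methylene carbon parts from oxygen. O8-S2 rises to a double bond, and C5-C4 rises to a double bond. C7-C5 is drawn triple in the reactant and double in the product. The product is a sulfone with an allene unit: S2 now bears two doubly bonded oxygens, and C5 bears two double bonds. Measured from the reactant at its lowest located minimum, the two barriers share one level, B3LYP-D3(BJ)/def2-SVP, which also gave geometries and harmonic frequencies; the gas counts as ideal, 1 atm, 298.15 K; in this class one molecule passes through the saddle point. Zero-point energy, thermal enthalpy and entropy all change on the way up; the first two changes, and minus the temperature times the third, make the electronic barrier a free energy of activation. This step has an electronic barrier of 34.0 kcal/mol; in free energy it stands at 35.6 kcal/mol: a correction of +1.6 kcal/mol. 30 steps counted for the class: a median correction of +1.6 kcal/mol, four in five between 0.0 kcal/mol and +2.3 kcal/mol; this step's correction lies inside that range. To estimate a further step of this class, add 1.6 kcal/mol to its electronic barrier and expect to be within 1.6 kcal/mol, as for at least four in five counted steps. Applied here the rule yields 35.6 kcal/mol, the calculation 35.6 kcal/mol; that leaves 0.0 kcal/mol, which is inside the margin. Oxidised sulfur needs a larger basis than def2-SVP. On the same geometries the more reliable ωB97M-V/def2-TZVP gives this step an electronic barrier of 28.6 kcal/mol.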